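The starting material `O=[C:5]1[O:8][CH2:4][C@H:7]1Cl` is a four-membered ring made of the carbonyl carbon C5, the ring oxygen O8, the methylene carbon C4 and the carbon C7. C7 carries a chlorine and one hydrogen, and C5 carries the carbonyl oxygen outside the ring. C4 has only its two hydrogens and sits between O8 and C7.

To reach `O=[C:5]=[CH:7]Cl` and `[CH2:4]=[O:8]` the ring has to come apart across two opposite sides. C7-C4 breaks and O8-C5 breaks. C7-C5 rises to a double bond, and C4-O8 rises to a double bond. The chlorine stays on C7 and ends up on the ketene fragment.

What would one make of this from the drawing alone? The forecaster reasoned that the ring opens in one event through one saddle point. It expected the climb to be costly because bond breaking would run ahead of whatever the new double bonds pay back. The forecaster thought that opening the small ring would take something off that cost, and that the chlorine would help the emerging ketene somewhat. On the overall balance, the forecaster argued that two single bonds are swapped for two double bonds while a small ring is given up, so it expected the two sides to lie close in energy, with the products perhaps slightly above.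

Now to the numbers, and to what each one means. On convention, barriers are counted from the reactant at its lowest located minimum; unless something else is named they are given in electronic energy, in the gas phase, at ωB97M-V/def2-TZVP//B3LYP-D3(BJ)/def2-SVP. For this ring opening the calculation finds a barrier in electronic energy above the reactant at its lowest located minimum at ωB97M-V/def2-TZVP//B3LYP-D3(BJ)/def2-SVP in the gas phase that comes to 59.1 kcal/mol. Set against that, the blind forecast of 40.0 kcal/mol for the barrier in electronic energy above the reactant at its lowest located minimum at ωB97M-V/def2-TZVP//B3LYP-D3(BJ)/def2-SVP in the gas phase lies 19.1 kcal/mol under the calculated value.

The same saddle point can be quoted in other kinds of energy. As a start, going from electronic energy to electronic energy with zero-point energy at B3LYP-D3(BJ)/def2-SVP in the gas phase lowers the barrier, counted from the reactant at its lowest located minimum, by 3.5 kcal/mol. As for the enthalpy, going from electronic energy to enthalpy at B3LYP-D3(BJ)/def2-SVP in the gas phase lowers the barrier, counted from the reactant at its lowest located minimum, by 2.9 kcal/mol. With the entropy term included, going from electronic energy to free energy (harmonic, 1 atm) at B3LYP-D3(BJ)/def2-SVP in the gas phase lowers the barrier, counted from the reactant at its lowest located minimum, by 4.2 kcal/mol.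

The harmonic free energy treats every vibration as an oscillator. In the treatment of low modes after Grimme, each vibration's entropy lies between that of a harmonic oscillator and that of a free rotor, moving toward the rotor as the vibration gets softer, while zero-point energy and enthalpy stay harmonic. Handled this way, the ring opening has a barrier in free energy (low modes after Grimme, 1 atm) above the reactant at its lowest located minimum at ωB97M-V/def2-TZVP//B3LYP-D3(BJ)/def2-SVP in the gas phase that comes to 54.9 kcal/mol. Changing the standard state leaves a barrier in free energy (low modes after Grimme, 1 M) above the reactant at its lowest located minimum at ωB97M-V/def2-TZVP//B3LYP-D3(BJ)/def2-SVP in the gas phase that comes to 54.9 kcal/mol.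

That leaves the balance between the two sides, where the computed result is a 41.6 kcal/mol reaction energy in electronic energy between the separate, relaxed molecules of the two sides at ωB97M-V/def2-TZVP//B3LYP-D3(BJ)/def2-SVP in the gas phase. The blind forecast of 8.0 kcal/mol for the reaction energy in electronic energy between the separate, relaxed molecules of the two sides at ωB97M-V/def2-TZVP//B3LYP-D3(BJ)/def2-SVP in the gas phase lies 33.6 kcal/mol under the calculated value.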